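Start with what the forecaster could see, and what it could not. It could see the two drawn structures, `[H]/N=[C:6](\N)[C:3](=C)[N:9]=[O:2]` on the left and `[H]/N=C(\N)[N+]([O-])=C=C` on the right, and the list of bonds that change. It could see no energy, no distance and no bond order. You are in the same position for a moment, so read the drawing with me.

What happens to C6? It is the amidine carbon, and in the reactant it sits on C3, the alkene carbon that also carries the nitroso nitrogen N9. In the product it sits on N9. So C6-C3 breaks and C6-N9 forms, and C6, C3 and N9 make up a three-membered ring at the transition state. O2 stands outside that ring.

How did the forecast run from here? The forecaster pictured C6 bridging C3 and N9, partly bonded to both. It reasoned that such a migration should be costly, since a carbon-carbon sigma bond has to be given up while the nitroso group reorganises. The forecaster thought that the two amidine nitrogens could donate into C6 and take something off that cost. The forecaster judged the product, a cumulene with separated formal charges, to be the poorer structure, so it expected a transition state close to the product. From that it expected the breaking bond to be well stretched and the forming bond to be somewhat shorter than it.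

Now to the calculation, geometry before anything else. How long is the new bond at the saddle point? The optimised structure has a C6-N9 distance of 1.97 Å at the transition state, and the forecast of 1.82 Å for C6-N9 came out 0.15 Å too short, which counts as a hit. For the old bond you find a C6-C3 distance of 2.07 Å. The forecast of 1.98 Å for C6-C3 came out 0.09 Å too short, which counts as a hit.

How far have the two bonds come? One convention is needed for that: by bond order is meant the Wiberg bond order in the IAO basis, by charge the IAO charge, at B3LYP-D3(BJ)/def2-SVP. The bridging carbon is tied to its two partners by a C6-N9 bond order of 0.32 at the transition state and a C6-C3 bond order of 0.31. Measured against the two ends of the path, C6-N9 has covered 37% of the way to its product bond order, while C6-C3 has covered 69% of the way to its product bond order. As a single figure, the two forming and breaking bonds have made 53% of their change in bond order on average. On where the saddle point lies along the path: the blind forecast that the transition state would be late does not hold: the transition state is central.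

What remains? The height of the climb, and an energy needs its convention too: the level is ωB97M-V/def2-TZVP//B3LYP-D3(BJ)/def2-SVP in the gas phase and the energies are given in electronic energy, unless something else is named; a barrier is counted from the minimum at the reactant end of the path. For the shift of C6 the computed result is a barrier of 66.3 kcal/mol in electronic energy above the minimum at the reactant end of the path at ωB97M-V/def2-TZVP//B3LYP-D3(BJ)/def2-SVP in the gas phase. Set beside that number, the blind forecast of 42.0 kcal/mol for the barrier in electronic energy above the minimum at the reactant end of the path at ωB97M-V/def2-TZVP//B3LYP-D3(BJ)/def2-SVP in the gas phase came out 24.3 kcal/mol too low.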